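I start where the forecaster started. It could see the structures, the bonds that change, the level, the medium and the question. It could see no number of the calculation.

The reaction as drawn: `CC(C)(C)[S-:6].CC[S@@+:1](C)[CH3:3]>>CC(C)(C)[S:6][CH3:3].CC[S:1]C`.

The step drawn here, read from left to right, is a bimolecular nucleophilic substitution at an onium salt by an anion.

Partner A is `CC(C)(C)[S-:6]`, which bears S6, and partner B is `CC[S+:1](C)[CH3:3]`, which bears S1 and C3.

I read the drawing before anything else. S6 bears a negative charge and one tert-butyl group. S1 bears a positive charge, one ethyl group and two methyl groups. C3 is one of those methyl carbons, with three hydrogens on it. S6-C3 forms. C3-S1 breaks. An anion and a cation go in, and two neutral molecules come out. There is no ring anywhere in the drawing. That much is certain, and I commit to it.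

Now the forecaster's reasoning. The forecaster reasoned that the oppositely charged pair would be well stabilised in the polar medium. It thought that the charge spread over two sulfur atoms at the transition state would be stabilised only modestly by comparison. The forecaster judged soft S6 to be well matched to soft C3. It thought that S1 would let go of C3 readily, since leaving would remove its positive charge. The forecaster concluded that a real barrier would still have to be climbed from the complex.

The geometry came from the same drawing. The forecaster reasoned that sulfur at both ends should give a central transition state. Both changing bonds should be stretched to a similar extent. The forecaster expected S6-C3 to be slightly longer than C3-S1, since the step would release energy and the attacking sulfur would bear the tert-butyl group. The forecaster guessed one value for each length and one for the barrier.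

Now I leave the reasoning and open the calculation, one question at a time. How far do the two sulfur atoms stand from the carbon between them? The bond that breaks is my opening question. I have a C3-S1 distance of 1.81 Å at the reactant end of the path and then a C3-S1 distance of 2.23 Å at the transition state. The forecast of 2.30 Å for C3-S1 proved 0.07 Å too long, which counts as a hit.

The bond that forms is the next question. The computed structures give an S6-C3 distance of 1.82 Å at the product end of the path and an S6-C3 distance of 2.59 Å at the transition state. The forecast of 2.42 Å for S6-C3 proved 0.17 Å too short.

Distances are settled, and I move on to bonding. How far has each bond come? Bond orders are Wiberg bond orders in the IAO basis and charges are IAO charges, at B3LYP-D3(BJ)/ma-def2-SVP (with p functions on hydrogen). I read S6-C3 with a bond order of 0.40 at the transition state and C3-S1 with a bond order of 0.54. S6-C3 has covered 38% of the way to its product bond order. C3-S1 has covered 45% of the way to its product bond order. The two forming and breaking bonds have made 42% of their change in bond order on average. The blind forecast that the transition state would be central holds: this is a central transition state.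

Where does the charge go? I set each atom beside itself. The attacking sulfur goes from S6 with a charge of -0.92 e at the reactant end of the path to S6 with a charge of -0.62 e at the transition state. The departing sulfur goes from S1 with a charge of 0.73 e at the reactant end of the path to S1 with a charge of 0.39 e at the transition state. The carbon between them goes from C3 with a charge of -0.48 e at the reactant end of the path to C3 with a charge of -0.35 e at the transition state. Counted by partner, partner A has given up 0.35 e of charge at the transition state, and partner B has taken up 0.35 e of charge at the transition state.

Energies come next, and I fix their terms once. Here the level is ωB97M-V/def2-TZVP//B3LYP-D3(BJ)/ma-def2-SVP (with p functions on hydrogen) in a conductor-like polarizable continuum model of acetonitrile, energies are told in electronic energy and a barrier is measured from the complex of the two partners, save where something else is named; the geometries were optimised in that medium too.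

Which orbital pair faces the other across the smaller gap? The gap from the HOMO of partner A to the LUMO of partner B at B3LYP-D3(BJ)/ma-def2-SVP (with p functions on hydrogen), 4.5 eV, is smaller than the gap from the HOMO of partner B to the LUMO of partner A at B3LYP-D3(BJ)/ma-def2-SVP (with p functions on hydrogen), 9.4 eV.

What does each partner pay to reach the geometry of the transition state? The electronic distortion energy of partner A at B3LYP-D3(BJ)/ma-def2-SVP (with p functions on hydrogen) in a conductor-like polarizable continuum model of acetonitrile, 0.1 kcal/mol, is smaller than that of partner B, 20.1 kcal/mol. Against that stands an electronic interaction energy of -11.9 kcal/mol between the two distorted partners at the transition state at B3LYP-D3(BJ)/ma-def2-SVP (with p functions on hydrogen) in a conductor-like polarizable continuum model of acetonitrile.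

Now the whole step. The path has a single stage. From one end to the other I get a -30.0 kcal/mol reaction energy at ωB97M-V/def2-TZVP//B3LYP-D3(BJ)/ma-def2-SVP (with p functions on hydrogen) in a conductor-like polarizable continuum model of acetonitrile, in electronic energy, between the minima at the two ends of the path.

How high is the climb? One figure for it is a barrier of 8.4 kcal/mol at B3LYP-D3(BJ)/ma-def2-SVP (with p functions on hydrogen) in a conductor-like polarizable continuum model of acetonitrile, in electronic energy, above the separated molecules. The other figure is a barrier of 17.6 kcal/mol at ωB97M-V/def2-TZVP//B3LYP-D3(BJ)/ma-def2-SVP (with p functions on hydrogen) in a conductor-like polarizable continuum model of acetonitrile, in electronic energy, above the complex of the two partners. The blind forecast of 13.0 kcal/mol for the barrier in electronic energy above the complex of the two partners at ωB97M-V/def2-TZVP//B3LYP-D3(BJ)/ma-def2-SVP (with p functions on hydrogen) in a conductor-like polarizable continuum model of acetonitrile proved 4.6 kcal/mol too low.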